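`CO/[CH:3]=[CH:9]/COC/[CH:8]=[C:2](\C(F)(F)F)[CH:6]=[CH2:4]`

The methoxy group sits on C3, and C3 is double-bonded to C9. C9 carries a methylene that runs through the ether oxygen and a second methylene to C8. C8 is double-bonded to C2, which bears the trifluoromethyl group, and C2 is joined to C6, which is double-bonded to the methylene end C4. All of it stands in the drawn reaction: `CO/[CH:3]=[CH:9]/COC/[CH:8]=[C:2](\C(F)(F)F)[CH:6]=[CH2:4]>>CO[C@@H:3]1[CH2:4][CH:6]=[C:2](C(F)(F)F)[C@H:8]2COC[C@H:9]21`. The step drawn here, read from left to right, is an intramolecular Diels-Alder reaction. Two bonds form, C4-C3 and C8-C9. C6-C2 rises to a double bond, and C4-C6, C2-C8 and C3-C9 each drop to a single bond. The product as drawn holds a six-membered carbocycle fused to a five-membered ring that contains the ether oxygen.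

The forecaster reasoned that the methoxy group would make the C3-C9 double bond electron rich and that the trifluoromethyl group would drain the diene. It thought the frontier orbitals would match well. The forecaster assumed the tether would pay much of the entropic cost in advance. The unactivated methylene end C4 should count against this. The forecaster concluded that the barrier should sit below that of an unactivated pairing. The forecaster argued that C3 would be the less nucleophilic end of the double bond. It reasoned that charge flowing from the oxygen-bearing double bond toward the diene would favour bonding at C9, and it expected C8-C9 to change before C4-C3. The transition state should be central, and the path should run in one stage with no intermediate.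

Energies are given in electronic energy at B3LYP-D3(BJ)/def2-SVP in the gas phase, unless something else is named, and a barrier is counted from the minimum at the reactant end of the path. Throughout, by bond order is meant the Wiberg bond order in the IAO basis, by charge the IAO charge.

Look at C4 and C3, and at C8 and C9: how far apart are they at the first point worth testing? 25% into the stretch of the path in which the bonds change, the electronic energy at B3LYP-D3(BJ)/def2-SVP in the gas phase stands at 19.6 kcal/mol above the minimum at the reactant end of the path; C4-C3 is 2.55 Å long (bond order 0.12), C8-C9 is 2.39 Å long (0.16).

Where, along this stretch, does the transition state lie? The transition state lies at 46% of the stretch of the path in which the bonds change. On its place: the blind forecast that the transition state would be central does not hold: judged by how far the bond changes have come, the transition state is early.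

How high is that saddle point? The calculation arrives at a barrier in electronic energy above the minimum at the reactant end of the path at B3LYP-D3(BJ)/def2-SVP in the gas phase that comes to 23.7 kcal/mol. Beside it stands a barrier in electronic energy above the minimum at the reactant end of the path at ωB97M-V/def2-TZVP//B3LYP-D3(BJ)/def2-SVP in the gas phase that comes to 29.2 kcal/mol. The blind forecast of 22.0 kcal/mol for the barrier in electronic energy above the minimum at the reactant end of the path at B3LYP-D3(BJ)/def2-SVP in the gas phase lies 1.7 kcal/mol under the calculated value and counts as a hit.

At what point of the stretch has each of C8-C9 and C4-C3 reached its midpoint? C8-C9 is half changed at 52% of the stretch of the path in which the bonds change, and C4-C3 is half changed at 58% of that stretch. As for the sequence, the blind forecast that C8-C9 would change before C4-C3 along the path has the numbers leaning in its favour: they put C8-C9 ahead, though not by enough on every measure for a firm call. The forecast that the path would run in one stage holds: the path runs in one stage.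

Further on, how long are C4-C3 and C8-C9? 97% into the stretch of the path in which the bonds change, the electronic energy at B3LYP-D3(BJ)/def2-SVP in the gas phase stands at 16.8 kcal/mol below the minimum at the reactant end of the path; C4-C3 is 1.72 Å long (bond order 0.90), C8-C9 is 1.65 Å long (0.92). The point at 97% of that stretch is not the path's end: its energy stands 13.4 kcal/mol above the minimum at the product end of the path. The step has a -30.2 kcal/mol reaction energy in electronic energy between the minima at the two ends of the path at B3LYP-D3(BJ)/def2-SVP in the gas phase.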